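Problem as set: take `C=C[C:9]#[N:6].N[N:4]([NH2:2])[CH3:7]>>C=C/[C:9](=[N:6]/[H])[CH3:7].[H]/[N:2]=[N:4]/N`, in which an N-methyl triazane hands a methyl group and a hydrogen to the cyano group of acrylonitrile. How high is the barrier, and what is the reaction energy? The convention for the answer comes next. The RGD1 data set gives the saddle point and the energies: electronic energies at B3LYP-D3/TZVP in the gas phase, each side as the set optimised it, each molecule on its own. Ours, on the set's geometries, are the bond orders (Wiberg, IAO basis) and the IAO charges, at B3LYP-D3(BJ)/def2-SVP. The set assigned the saddle point to this reaction with a trained classifier, and it reports no path followed from it at a DFT level.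

Solution. Reading the drawn structures: C7-C9 forms and H2-N6 forms, while C7-N4 breaks and N2-H2 breaks. N4-N2 rises to a double bond, and C9-N6 drops to a double bond. The reacting atoms C7, N4, N2, H2, N6 and C9 make a ring of six atoms at the transition state. Questions to answer: how the two transfers look at the saddle point, and what the whole thing costs.

The forecaster reasoned that the hydrogen has only a short hop to the nitrile nitrogen and should be largely handed over at the saddle point. It expected the methyl carbon to sit between N4 and C9 with partial bonds to both, with its bond to N4 stretched but not broken. The forecaster thought that this methyl shift would be the costly part, and it expected a barrier of the kind seen for alkyl migrations.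

Now the geometry. The optimised saddle point shows lengths of 2.28 Å for C7-C9 and 1.69 Å for H2-N6 and 2.40 Å for C7-N4 and 1.07 Å for N2-H2 at the transition state. For the hydrogen side, the forecast of 1.35 Å for H2-N6 came out 0.34 Å too short. The forecast of 2.15 Å for C7-N4 came out 0.25 Å too short. The bond orders describe the same picture: the bond order of C7-N4 at the transition state, 0.34, is smaller than that of N2-H2, 0.74, and at the transition state, C7-N4 is further along than N2-H2. On the overall position, the four forming and breaking bonds have made 34% of their change in bond order on average at the transition state.

Now the cost. The calculation gives a 61.8 kcal/mol barrier above the separate reactants. As to this height, the blind forecast of 52.0 kcal/mol for the barrier came out 9.8 kcal/mol too low. Between the two sides there is a -4.9 kcal/mol reaction energy. The way back has a reverse barrier of 66.8 kcal/mol above the separate products.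

In short: a barrier of 61.8 kcal/mol above the separate reactants at B3LYP-D3/TZVP; a reaction energy of -4.9 kcal/mol at B3LYP-D3/TZVP.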